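You ask: which number is "the barrier" of this step, when several get quoted for one saddle point?

Let us start with the drawing: `C[C:5]([CH:8]=[CH2:2])=[CH2:3].O=C[C:1](F)=[CH2:6]>>C[C:5]1=[CH:8][CH2:2][CH2:6][C@@:1](F)(C=O)[CH2:3]1`. In the first molecule, C5 carries a methyl group, C8 stands between C5 and C2, and C2 and C3 are methylene ends. In the second molecule, C1 bears a fluorine and a formyl group, and C6 is its methylene end. Comparing the two sides, C2-C6 forms and C3-C1 forms, so a ring of six carbons closes. C6-C1 drops to a single bond, C2-C8 and C5-C3 drop to single bonds as well, and C8-C5 rises to a double bond.

The step drawn here, read from left to right, is a Diels-Alder reaction.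

What might one say from these structures alone? The forecaster expected the formyl group to lower the barrier by pulling electron density out of the C6-C1 double bond. The fluorine on C1 was not expected to speed things much. The forecaster judged this dienophile moderately activated. The forecaster reasoned that two carbon-carbon pi bonds become two sigma bonds, and that the quaternary carbon C1 should give back part of that gain.

Now to the calculation. The saddle point in question is the exo one, and its reacting atoms form a ring of six atoms. Each value below is correct for its own kind of energy.

Throughout, the level is ωB97M-V/def2-TZVP//B3LYP-D3(BJ)/def2-SVP in the gas phase, the energies are given in electronic energy and a barrier is counted from the separated molecules, unless something else is named. The calculation puts the saddle point at an 18.1 kcal/mol barrier above the separated molecules, in electronic energy at ωB97M-V/def2-TZVP//B3LYP-D3(BJ)/def2-SVP in the gas phase. Concerning its height, the blind forecast of 18.0 kcal/mol for the barrier in electronic energy above the separated molecules at ωB97M-V/def2-TZVP//B3LYP-D3(BJ)/def2-SVP in the gas phase proved 0.1 kcal/mol too low, which counts as a hit.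

That is the bare electronic energy, the first rung of a ladder. Next up stands a 19.5 kcal/mol barrier above the separated molecules, in electronic energy with zero-point energy at ωB97M-V/def2-TZVP//B3LYP-D3(BJ)/def2-SVP in the gas phase. Enthalpy brings an 18.9 kcal/mol barrier above the separated molecules, in enthalpy at ωB97M-V/def2-TZVP//B3LYP-D3(BJ)/def2-SVP in the gas phase.

The free energy of activation is the free-energy difference between the saddle point and the separated molecules, the quantity that enters a rate constant.

The next rung holds a 32.1 kcal/mol barrier above the separated molecules, in free energy (harmonic, 1 atm) at ωB97M-V/def2-TZVP//B3LYP-D3(BJ)/def2-SVP in the gas phase. Treating the low modes differently gives a 32.7 kcal/mol barrier above the separated molecules, in free energy (low modes after Grimme, 1 atm) at ωB97M-V/def2-TZVP//B3LYP-D3(BJ)/def2-SVP in the gas phase. Move to the other standard state, and the harmonic treatment yields a 30.2 kcal/mol barrier above the separated molecules, in free energy (harmonic, 1 M) at ωB97M-V/def2-TZVP//B3LYP-D3(BJ)/def2-SVP in the gas phase. Beside it stands a 30.8 kcal/mol barrier above the separated molecules, in free energy (low modes after Grimme, 1 M) at ωB97M-V/def2-TZVP//B3LYP-D3(BJ)/def2-SVP in the gas phase.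

Where does the step lead? The path ends with a -42.9 kcal/mol reaction energy between the minima at the two ends of the path, in electronic energy at ωB97M-V/def2-TZVP//B3LYP-D3(BJ)/def2-SVP in the gas phase. The geometry method yields a -39.2 kcal/mol reaction energy between the minima at the two ends of the path, in electronic energy at B3LYP-D3(BJ)/def2-SVP in the gas phase. The separated species show a -50.1 kcal/mol reaction energy between the separate, relaxed molecules of the two sides, in electronic energy at ωB97M-V/def2-TZVP//B3LYP-D3(BJ)/def2-SVP in the gas phase. The blind forecast of -39.0 kcal/mol for the reaction energy in electronic energy between the separate, relaxed molecules of the two sides at ωB97M-V/def2-TZVP//B3LYP-D3(BJ)/def2-SVP in the gas phase proved 11.1 kcal/mol too high.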